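Let me begin with what the forecaster had. It had the structures and the bonds that change. It had no number from the calculation. I put the same drawing in front of me: `c1ccc(cc1)Nc1[c:8](N2CCN(CC2)C)[cH:2][c:1]2c(c1)[nH]c(n2CC1CCCCC1)=O.[CH3:9]>>N1(C)CCN([C:8]2=C(Nc3ccccc3)C=C3NC(=O)N(CC4CCCCC4)[C:1]3[C@H:2]2[CH3:9])CC1`.

As drawn, the step is an attack of a small carbon radical at a carbon of a six-membered aromatic ring.

I read the substrate one atom at a time. C2 carries a hydrogen and sits in the six-membered ring between C1 and C8. C8 bears a nitrogen of the piperazine ring. C1 bears the ring nitrogen with the cyclohexylmethyl group. C9 is the carbon of the methyl radical. One bond forms: C2-C9. In the product, C2 carries both the hydrogen and the methyl group. C2-C1 and C8-C2 are ring bonds of the substrate, and each becomes a single bond in the product. I am sure of that much.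

Now the forecaster's reasoning. It reasoned that the methyl radical was reactive. It argued that the new carbon-carbon bond would largely pay for what the ring gave up. It expected the nitrogens on C1 and C8 to stabilize the developing radical slightly. It thought the methyl radical was not electrophilic and would gain little from polar effects. It judged that the groups near C2 would hinder the attack only a little. The forecaster concluded that the radical stabilization would outweigh that hindrance. The forecaster pictured an early transition state with the ring only slightly distorted. The forming bond should then be long.

Now I need energies: barriers count from the separated molecules, as gas-phase electronic energy.

Energies and structures rest on a neural network potential, OrbMol v2.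

I take the balance of the step next. The calculation puts it at a -18.2 kcal/mol reaction energy between the separate, relaxed molecules of the two sides.

Then the climb. For this addition I find a barrier of 7.8 kcal/mol. The path began from a single initial conformer.

The blind forecast of 8.0 kcal/mol for the barrier ended up 0.2 kcal/mol too high.

On to the geometry, one picture at a time. The reactant has C2-C1 of length 1.38 Å at the start of the path and C8-C2 measuring 1.40 Å at the reactant end. The product has C2-C9 at 1.55 Å at the path's product end, C2-C1 measuring 1.49 Å at the path's end and C8-C2 measuring 1.52 Å at the path's product end. The transition state shows C2-C1 of length 1.40 Å in the transition state and C8-C2 measuring 1.43 Å at the saddle.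

One distance remains, the forming bond in that same picture. Here I read C2-C9 measuring 2.18 Å in the transition state.

The forecast of 2.28 Å for C2-C9 came out 0.10 Å too long. The potential was fitted to ωB97M-V/def2-TZVPD. One shift fitted to DFT on related steps raised the energy of the separated reactants by four tenths of a kcal/mol.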